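Start with what sits around the reacting atoms. In `C[C:4]#[N+:3][O-:6]` the carbon C4 carries a methyl group and is drawn with a triple bond to N3, which bears the formal positive charge; O6, on the other side of N3, bears the negative one. In `CC(=O)/[CH:1]=[CH:7]/C(F)(F)F` the alkene carbons C1 and C7 each hold one hydrogen. C1 is joined to the acetyl group, C7 to the trifluoromethyl group, and the two groups stand trans across the double bond.

The product `CC(=O)[C@@H:1]1[C:4](C)=[N:3][O:6][C@H:7]1C(F)(F)F` tells which ends meet. C4-C1 forms and O6-C7 forms, so the acetyl-bearing carbon ends up next to the methyl-bearing carbon, and the oxygen ends up on the carbon with the trifluoromethyl group. C4-N3 drops to a double bond and C1-C7 drops to a single bond. At the saddle point the reacting atoms form a ring of five atoms, and the acetyl carbonyl group is turned s-trans to the reacting C1-C7 double bond.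

For anyone planning around such a step, the practical question is how high the climb is. A barrier is always a barrier at some level of theory. The saddle point and the minima on both sides were optimised once; every other level named below is a single point on those same structures. By how much does the number differ when the level is changed, and in which direction? What does the dispersion term alone contribute?

The convention comes before any energy: the level is B3LYP-D3(BJ)/def2-SVP in the gas phase and the energies are given in electronic energy, unless something else is named; a barrier is counted from the separated molecules.

The shifts are taken one level at a time, beginning with the dispersion term. For this cycloaddition, at B3LYP-D3(BJ)/def2-SVP, in electronic energy, the D3(BJ) dispersion term lowers the barrier, counted from the separated molecules, by 8.4 kcal/mol. Next comes the change to another functional and another basis set in one move: going from B3LYP-D3(BJ)/def2-SVP to M06-2X/6-311+G(d,p)//B3LYP-D3(BJ)/def2-SVP, in electronic energy in the gas phase, raises the barrier, counted from the separated molecules, by 4.3 kcal/mol. The remaining level keeps the basis set of the optimisation, and going from B3LYP-D3(BJ)/def2-SVP to ωB97X-D/def2-SVP//B3LYP-D3(BJ)/def2-SVP, in electronic energy in the gas phase, raises the barrier, counted from the separated molecules, by 3.7 kcal/mol.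

How much energy is set free once the ring is closed? At the level of the optimisation the calculation finds a reaction energy of -41.3 kcal/mol in electronic energy between the separate, relaxed molecules of the two sides at B3LYP-D3(BJ)/def2-SVP in the gas phase. With the dispersion term taken away, the computed value is a reaction energy of -34.0 kcal/mol in electronic energy between the separate, relaxed molecules of the two sides at B3LYP/def2-SVP//B3LYP-D3(BJ)/def2-SVP in the gas phase. The third level yields a reaction energy of -46.8 kcal/mol in electronic energy between the separate, relaxed molecules of the two sides at M06-2X/6-311+G(d,p)//B3LYP-D3(BJ)/def2-SVP in the gas phase. The fourth level has a reaction energy of -47.7 kcal/mol in electronic energy between the separate, relaxed molecules of the two sides at ωB97X-D/def2-SVP//B3LYP-D3(BJ)/def2-SVP in the gas phase.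

That leaves the barriers themselves, side by side for this one saddle point: the barrier in electronic energy above the separated molecules in the gas phase, always with the saddle point and the minima on both sides as optimised at B3LYP-D3(BJ)/def2-SVP, comes to 3.8 kcal/mol at B3LYP-D3(BJ)/def2-SVP, 12.2 kcal/mol at B3LYP/def2-SVP, 8.1 kcal/mol at M06-2X/6-311+G(d,p) and 7.5 kcal/mol at ωB97X-D/def2-SVP.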